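How far along its path does the saddle point of this step lie, and where does it stand among the steps of its class?

At the reactant end of the path, before any bond has started to change, there are two molecules: the azimine `C/[N:3]=[N+:1](\C)[N-:7]C(=O)C(F)(F)F` and the alkene `C[C:9]([N+](=O)[O-])=[CH2:6]`. The step as drawn is `C/[N:3]=[N+:1](\C)[N-:7]C(=O)C(F)(F)F.C[C:9]([N+](=O)[O-])=[CH2:6]>>C[N:3]1[N:1](C)[N:7](C(=O)C(F)(F)F)[CH2:6][C@@:9]1(C)[N+](=O)[O-]`.

As drawn, from left to right, this step is a 1,3-dipolar cycloaddition of an azimine to an alkene.

The azimine is a chain of three nitrogen atoms, N3, N1 and N7. N3 carries a methyl group and is doubly bonded to N1. N1 is the central atom: it carries a second methyl group and the formal positive charge, and a single bond joins it to N7. N7 carries the formal negative charge and the trifluoroacetyl group, whose carbonyl carbon is bonded directly to it. The three fluorine atoms stand on the carbon next to that carbonyl carbon. The two ends of the chain thus bear different groups: a methyl group on N3 and an acyl group on N7.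

The two alkene carbons also bear different groups. C6 is a methylene end with two hydrogen atoms. C9 bears a methyl group and a nitro group, attached through the nitro nitrogen, which has its own formal positive charge beside a formally negative oxygen.

Two bonds form in this step. N3-C9 joins the methyl-bearing end of the chain to the substituted alkene carbon. N7-C6 joins the acyl-bearing end to the methylene carbon. N3-N1 drops to a single bond. C9-C6 drops to a single bond.

At the other end of the path stands the product `C[N:1]1[N:7](C(=O)C(F)(F)F)[CH2:6][C@@:9](C)([N+](=O)[O-])[N:3]1C`. Its ring runs N3, N1, N7, C6, C9 and back to N3. That ring has five members, joined by single bonds. Each group stays on the atom that carried it: methyl on N3 and on N1, trifluoroacetyl on N7, methyl and nitro on C9. C9 now carries four different substituents, and the product is drawn with a defined configuration there. The formal charges on N1 and N7 are gone, and the nitro group keeps its own pair. The saddle point lies between these two ends and has the endo shape.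

How far a bond has come means the share that it has made of its change in Wiberg bond order between the path's two ends; energies are electronic, at B3LYP-D3(BJ)/def2-SVP, in the gas phase, counted from the complex of the two partners. This step's barrier is 9.5 kcal/mol and its reaction energy -26.5 kcal/mol. The saddle point has N3-C9 at 2.37 Å (bond order 0.22) and N7-C6 at 1.91 Å (bond order 0.49). 34%: so far, on the mean, the two forming bonds have come at the saddle point; over 212 steps of the class, computed alike, the median is 38%, and the middle eight tenths run from 34% to 42%: this step lies at the lower edge of that span, within a point of its end. Halved at the median of their reaction energies, -29.1 kcal/mol, these steps show a median of 37% at the saddle points of the more downhill half and of 39% in the other half: in this class the bonds have come less far at the saddle points of the more downhill steps; this step is of the less downhill half. Its class beside two others computed alike, in the order of their median reaction energies; each gives that median and the median of how far the bonds have come at the saddle points: 223 steps of the kind a Curtius rearrangement: -47.6 kcal/mol, 34%; this step's own class, 212 steps: -29.1 kcal/mol, 38%; 54 steps of the kind a [2+2] cycloreversion of a 4-alkylidene beta-lactone to two ketenes: +24.5 kcal/mol, 57%. Within 4 points of the median of this step's class: there lie eight of ten or more of its steps, and so much a next step of the class has to allow for; less far the more downhill that next step is. At the more reliable ωB97M-V/def2-TZVP the median reaction energy for the Curtius rearrangement would be about -56 kcal/mol in place of -47.6 kcal/mol.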